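The groups around the reacting atoms can be read straight off the drawing: `COC(=O)[C:10]1=[CH:1][C@H:4]2[O:3][C:5](=O)[C@@H:7]1[C:11](C)=[C:2]2C>>COC(=O)[c:10]1[cH:1][cH:4][c:2](C)[c:11](C)[cH:7]1.O=[C:5]=[O:3]`. C7 carries one hydrogen and is bonded to C5, C10 and C11. C4 carries one hydrogen and is bonded to O3, C1 and C2. C5 is a carbonyl carbon standing between C7 and O3, and this ester link joins C7 to C4 across the six-carbon ring. Next to C7 stands C10, which bears the methyl ester group and is double-bonded to C1, a carbon with one hydrogen that is joined to C4. Also next to C7 stands C11, which bears a methyl group and is double-bonded to C2, which bears a second methyl group and is joined to C4. In the reaction, C7-C5 breaks and C4-O3 breaks, and the ester link leaves the molecule. O3-C5 rises to a double bond, and C5 departs with its two oxygens as carbon dioxide. What is new in the other product is a benzene ring made of C7, C10, C1, C4, C2 and C11, in which C4 and C7 each bear a hydrogen and have only their two ring neighbours as further partners. As drawn, this reaction is a retro-Diels-Alder loss of carbon dioxide from the bicyclic adduct of a 2-pyrone and an alkyne; a card (the numbers of one class's reactions, counted together) of that class is counted over 47 such reactions that we have computed ourselves; without exception they start from the adduct of 2-pyrone, or a 2-pyrone with one group at position 3, 4, 5 or 6, and a disubstituted alkyne; they have 11 to 15 non-hydrogen atoms in all. The setting: electronic energy, ωB97M-V/def2-TZVP//B3LYP-D3(BJ)/def2-SVP, the gas phase; a barrier is measured from the minimum at the reactant end of the path. Half of the card's barriers lie under 19.2 kcal/mol, half over it; the middle eight tenths reach from 16.9 kcal/mol to 21.3 kcal/mol. On its own members, one left out at a time, the card's estimate errs by 1.9 kcal/mol on the mean and stays within two kcal/mol for 68% of them. Left out in its turn, this reaction is given 19.2 kcal/mol. This reaction's own calculation finds a barrier of 21.2 kcal/mol. The range of eight in ten of the card's barriers has this one at its upper edge, within 0.1 kcal/mol of that end. 2.0 kcal/mol too low: so the estimate came out, a miss about as large as the card's mean error of 1.9 kcal/mol. At the saddle point, eight of ten of the card's reactions show C7-C5 at 1.67 Å to 1.81 Å; estimate 1.74 Å, calculation 1.73 Å; eight of ten of the card's reactions show C4-O3 at 1.88 Å to 1.96 Å; estimate 1.93 Å, calculation 1.95 Å.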